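`Clc1ccc([C:7](CCn2cnc3c(Cl)ncnc32)=[O:4])c(Cl)c1.[IrH+:5]<-1<-2<-3<-45(<-[c]6([c-]4([c]1([c]2([c]63C)C)C)C)C)<-[NH2:6]CC[N:1]5S(C)(=O)=O`

A: Start with what stays put: the dichlorophenyl ring on C7, the chain from C7 to the chloropurine, and the methylsulfonyl group on N1 sit unchanged on both sides.
B: The two-carbon bridge between N1 and N6 stays too. Here is the step: `Clc1ccc([C:7](CCn2cnc3c(Cl)ncnc32)=[O:4])c(Cl)c1.[IrH+:5]<-1<-2<-3<-45(<-[c]6([c-]4([c]1([c]2([c]63C)C)C)C)C)<-[NH2:6]CC[N:1]5S(C)(=O)=O>>Clc1ccc([C@H:7](CCn2cnc3c(Cl)ncnc32)[OH:4])c(Cl)c1.[Ir+:5]1<-2<-3<-4<-5(<-[c]6([c]2(C)[c]3(C)[c-]5(C)[c]46C)C)[N:1](S(=O)(C)=O)CC[NH:6]1`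
A: At the start Ir5 holds pentamethylcyclopentadienyl and a mesylated ethylenediamine. The partner is a ketone, with C7 doubly bonded to O4.
B: The change drawn is a transfer of two hydrogens, one from iridium and one from nitrogen, to a carbonyl group.
A: By the drawing, C7-H5 and O4-H6 form while Ir5-H5 and N6-H6 break. After the step, C7 is an alcohol carbon, and iridium keeps both of its nitrogens.
B: Both geometries and energies were computed with OrbMol v2, which is a neural network potential.
A: Now for what the drawing leaves open. What charge does the complex carry?
B: The charges drawn on the metal and on its ring cancel, and the complex is neutral.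
A: Do the molecules part?
B: At the start and at the end the two molecules form one complex.
A: Which way round do they meet?
B: The aromatic ring on C7 faces the ring ligand of Ir5, and the opposite arrangement was not computed.
A: Do H5 and H6 travel in step?
B: The hydride still bridges metal and carbon at the saddle point, nearer to carbon, while the proton is on the move.
A: What do the departing bonds read?
B: Ir5-H5 is 1.60 Å at the outset and 1.93 Å at the top. At the outset N6-H6 is 1.02 Å, at the top 1.15 Å.
A: And the new bond to H6 at the top?
B: The saddle-point length of O4-H6 is left out, as the method fixes it less well.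
A: What angle does H6 make between N6 and O4?
B: The angle N6-H6-O4 measures 166° at the top.
A: And the carbonyl bond?
B: O4-C7 passes from 1.22 Å through 1.32 Å at the top to 1.41 Å.
A: What about the new bonds?
B: C7-H5 runs from 1.25 Å at the top to 1.10 Å at the finish, and O4-H6 is 0.98 Å at the finish.
A: How do the nitrogens sit on iridium?
B: Ir5-N6 comes to 2.09 Å at the top, against 2.14 Å at the outset and 1.98 Å at the finish, and at the outset Ir5-N1 is 2.13 Å, at the top 2.09 Å, at the finish 2.02 Å.
A: Now the energies. What stands behind them?
B: OrbMol v2 imitates ωB97M-V/def2-TZVPD; a small network taught at this level on similar steps corrected its electronic energies.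
A: What about the moving atoms?
B: Electronic energies include no zero-point energy, while a hydrogen moves in this step.
A: And the reference?
B: Gas-phase electronic energy is meant, counted from the starting minimum.
A: And the step itself?
B: It carries a 21.0 kcal/mol barrier.
A: The barrier is counted from a single arrangement and conformer of the partners, and a lower one is not ruled out.
B: And the two ends? The end lies at 0.2 kcal/mol against the start, which counts as level.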